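`CC(=O)O[C:8]1=[CH:2][S:6][C@H:4]1C>>CC(=O)O/[C:8]([CH:2]=[S:6])=[CH:4]\C`

`C[C@H:4]1[S:6][CH:2]=[C:8]1c1ccco1>>C/[CH:4]=[C:8](\c1ccco1)[CH:2]=[S:6]`

Each of the two reactions drawn here, read from left to right, is a four-electron ring opening of a 2H-thiete.

Handedness aside, the single change between the two structures is the group on C8: the acetoxy member carries an acetoxy group there, bound through its ester oxygen, and the 2-furyl member carries a furan ring, bound through the ring carbon next to the furan oxygen. The two reactants are drawn with opposite configurations at C4, but the hand is arbitrary, as each opens with the same barrier as its own mirror image. Everything else is common to both. Each reactant holds a four-membered ring of three carbons and one sulfur. Around that ring the atoms run C8, C2, S6, C4 and back to C8; C8 and C2 share the ring's double bond, and C4 is a stereocentre bearing a methyl group and a hydrogen. In both members S6-C4 breaks, and no new bond forms between atoms that were apart. C8-C4 rises to a double bond, S6-C2 rises to a double bond, and C2-C8 drops to a single bond. The varied group stands on C8, an atom that keeps all its neighbours, directly next to C4, one end of the breaking bond. Each product is an open-chain thioaldehyde: S6 is doubly bonded to C2, C2 is bonded to C8, and C8, still bearing the varied group, is doubly bonded to C4, which keeps its methyl group.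

The geometries come from B3LYP-D3(BJ)/def2-SVP for both levels; every barrier below is an electronic energy in the gas phase; at 1.0 kcal/mol or less a gap counts as too close to call; both members' barriers are counted from the reactant at its lowest located minimum.

At B3LYP-D3(BJ)/def2-SVP, the acetoxy member has a barrier of 23.0 kcal/mol and the 2-furyl member one of 21.7 kcal/mol; the gap is 1.3 kcal/mol, and the lower barrier is the 2-furyl member's.

The acetoxy member comes to a barrier of 23.1 kcal/mol at B3LYP-D3(BJ)/def2-TZVP, the 2-furyl member to one of 21.8 kcal/mol; between the two lies a gap of 1.3 kcal/mol, the 2-furyl member being the lower.

From B3LYP-D3(BJ)/def2-SVP to B3LYP-D3(BJ)/def2-TZVP the acetoxy member's barrier moves by +0.1 kcal/mol and the 2-furyl member's by +0.1 kcal/mol: taken as the 2-furyl member's barrier less the acetoxy member's, the gap is -1.3 kcal/mol before the change and after, no move to the tenth.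

Over 54 counted pairs, made of 45 reactions of this class, 0.3 kcal/mol is the median size of a barrier's move and 0.3 kcal/mol that of a gap's; eight of ten gaps move by 0.6 kcal/mol or less; among the 37 pairs with a called gap at B3LYP-D3(BJ)/def2-SVP the order is the same at B3LYP-D3(BJ)/def2-TZVP for 34, the other way round for none and too close to call for 3; this pair is one of those counted.

With a further pair of the class in view, what the gap is at B3LYP-D3(BJ)/def2-SVP serves as the estimate at B3LYP-D3(BJ)/def2-TZVP, and 0.6 kcal/mol is what eight of ten keep within; against a gap's 0.3 kcal/mol, a barrier's own median move is 0.3 kcal/mol: no more; these numbers are on the change of level alone, not on how true either level is.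

This pair's own move of the gap, 0.0 kcal/mol, lies within the 0.6 kcal/mol of eight in ten; the order of the two holds, with the 2-furyl member the lower at B3LYP-D3(BJ)/def2-SVP as at B3LYP-D3(BJ)/def2-TZVP.

How often such an estimate holds was counted on some computed cases of the class; for further cases it may hold less often.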